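Start with the reaction as drawn, and with what hangs on its reacting atoms: `O=[S@:8]1[CH2:9][CH:7]=[CH:1][C@@H:4](c2ccc(Br)cc2)[O:2]1>>O=[S:8]=[O:2].Brc1ccc(/[CH:4]=[CH:1]\[CH:7]=[CH2:9])cc1`. What sits on C4? A bromophenyl ring, with the bromine para to the aryl carbon bonded to C4, and besides that one hydrogen and the ring oxygen O2. What sits on S8? An oxygen outside the ring, joined by a double bond, and then O2 and the methylene carbon C9. C9 carries two hydrogens and stands next to C7. C7 and C1 each carry one hydrogen and share the double bond of the ring. The aryl ring stands on C4, the doubly bonded oxygen stands on S8, and C1, C7 and C9 bear hydrogen alone. S8 and C4 are both drawn as stereocentres.

The step drawn here, read from left to right, is a retro-hetero-Diels-Alder loss of sulfur dioxide from a sultine to a diene.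

What is the reactant, then? A six-membered ring that runs S8, C9, C7, C1, C4, O2 and closes back on S8. What comes out? Sulfur dioxide, built from S8, O2 and the oxygen outside the ring, and a diene whose chain runs C4, C1, C7, C9, with the bromophenyl ring at the C4 end and a methylene end at C9. Which bonds go? Two bonds break: C9-S8 and C4-O2. Each of them has a ring carbon at one end: the methylene carbon C9 in one, the aryl-bearing C4 in the other. Their other ends, S8 and O2, stay bonded to each other. Which bonds form between atoms that were apart? None. The remaining changes are changes of order. C9-C7 rises to a double bond. C1-C4 rises to a double bond. O2-S8 rises to a double bond. C7-C1 drops to a single bond. In the diene, the double bond C1-C4 is drawn with the bromophenyl ring and C7 on the same side. At the saddle point the reacting atoms form a ring of six atoms, and the transition state is exo.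

Counted from the minimum at the reactant end of the path, the energies are electronic, at B3LYP-D3(BJ)/def2-SVP in the gas phase; how far a bond has come is measured by the share made of its change in Wiberg bond order from end to end of the path. This step's barrier is 17.8 kcal/mol and its reaction energy +5.6 kcal/mol. At the saddle point C9-S8 measures 2.26 Å (bond order 0.44) and C4-O2 measures 1.99 Å (bond order 0.38). 54%: so far, on the mean, the two breaking bonds have come at the saddle point; over 63 steps of the class, computed alike, the median is 56%, and the middle eight tenths run from 52% to 57%: this step lies inside that span. Of these steps the half with a reaction energy of +7.4 kcal/mol or under has its saddle points at a median of 54%, the other half at 56%: in this class the bonds have come less far at the saddle points of the less uphill steps; this step is of the less uphill half. Its class beside two others computed alike, in the order of their median reaction energies; each gives that median and the median of how far the bonds have come at the saddle points: a 1,3-dipolar cycloaddition of an azomethine ylide to an alkene, 258 steps: -43.0 kcal/mol, 27%; a four-centre beta-elimination of a 2-substituted ethylsilane, 33 steps: -6.3 kcal/mol, 54%; this step's class, 63 steps: +7.4 kcal/mol, 56%. Eight of ten or more of the steps of this step's class keep within 4 points of its median; allow for as much on a next step of the class; less far the less uphill that next step is.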